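The isopropyl member is drawn as `CC(C)[C:4](C)=[C:8]=O.CC(C)[CH:6]=[O:7]>>CC(C)[C@:4]1(C)[C:8](=O)[O:7][C@@H:6]1C(C)C`, and the methoxymethyl member as `CC(C)[C:4](C)=[C:8]=O.COC[CH:6]=[O:7]>>COC[C@@H:6]1[C@:4](C)(C(C)C)[C:8](=O)[O:7]1`. The pair shown is made of two reactions of a single class: from left to right as drawn, a [2+2] cycloaddition of a ketene with a carbonyl compound to a beta-lactone each time.

The single change between the two reactions lies on the aldehyde: where the isopropyl member has an isopropyl group on the aldehyde carbon C6, the methoxymethyl member has a methoxymethyl group. The left-hand side of each member holds two separate molecules. One is the ketene, in which C4 carries a methyl and an isopropyl group and is double-bonded to C8. The other is the aldehyde, with a double bond between C6 and O7. The right-hand side of each member is one molecule, a beta-lactone with a four-membered ring. Two bonds are present there that the left-hand side does not have: C4-C6 and C8-O7, each a new bond. C4-C8 drops to a single bond, and C6-O7 drops to a single bond. The ring runs through C4, C6, O7 and C8. The changed group sits directly on C6, one of the atoms whose bonds change, on both sides of the reaction: on the carbonyl carbon on the left, and on the right on a ring atom bonded to C4 and O7. In the methoxymethyl group, a methylene carbon separates the ether oxygen from C6.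

What is compared throughout is the electronic reaction energy at B3LYP-D3(BJ)/def2-SVP; either member's reaction energy is a difference between the separate, relaxed molecules of the two sides: right-hand side less left-hand side; the structures of reactants and products were optimised once, in the gas phase, and both media use them; a difference of 1.0 kcal/mol or less is too close to call; above that, the lower reaction energy is the more negative or less positive one.

The reaction energies in the gas phase are -31.8 kcal/mol (the isopropyl member) and -36.8 kcal/mol (the methoxymethyl member): the methoxymethyl member is lower in reaction energy by 5.0 kcal/mol.

In a conductor-like polarizable continuum model of acetonitrile the reaction energy of the isopropyl member is -31.9 kcal/mol and that of the methoxymethyl member -35.8 kcal/mol; the difference comes to 3.9 kcal/mol, and the lower value belongs to the methoxymethyl member.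

The methoxymethyl member's reaction energy less the isopropyl member's equals the energy of an exchange on paper, in which the methoxymethyl member's reaction runs forwards and the isopropyl member's backwards.

Putting the conductor-like model of acetonitrile in place of the gas phase shifts the isopropyl member's reaction energy by -0.1 kcal/mol and the methoxymethyl member's by +1.0 kcal/mol; the difference between the two changes by 1.1 kcal/mol, from -5.0 kcal/mol to -3.9 kcal/mol.

From 357 reactions of this class 461 pairs were formed and counted: one reaction energy shifts by 0.5 kcal/mol and a pair's difference by 0.3 kcal/mol (median sizes); in eight pairs out of ten the difference changes by 0.8 kcal/mol at most; ranking is possible in the gas phase for 393 pairs: in the conductor-like model of acetonitrile the ranking comes out the same in 383, opposite in none, too close to call in 10; this pair was itself counted.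

Looking ahead to the next pair of this class, estimate the difference in the conductor-like model of acetonitrile by the one in the gas phase; eight times out of ten the two lie within 0.8 kcal/mol; of the 393 ranked pairs the ranking survives in 383; single reaction energies are shifted more, but less than twice as much: 0.5 kcal/mol against 0.3 kcal/mol in the median; the accuracy of the continuum model is not what these counts test.

This pair's own difference changes by 1.1 kcal/mol between the two settings, outside the rule's 0.8 kcal/mol; in the gas phase as in the conductor-like model of acetonitrile, the lower reaction energy belongs to the methoxymethyl member.

How often such an estimate holds was counted on some computed cases of the class; for further cases it may hold less often.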